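The forecaster thought first of a relay on seeing `N(c1ccc(cc1)CCCC)c1cc(=O)n([c:6](=[S:9])[nH:2]1)C.C[OH:4]>>[n:2]1[c:6]([SH:9])n(c(=O)cc1Nc1ccc(cc1)CCCC)C.C[OH:4]`. The change drawn is a proton shift from a nitrogen to the sulfur of the thiocarbonyl group beside it, with methanol carrying the proton. The forecaster was shown the drawings, the bonds that change, the method and the questions, and no number. In the substrate, C6 bears S9 and stands between N2 and the methylated ring nitrogen. H2 sits on N2, and H4 sits on the methanol oxygen O4. In the products, the former H4 sits on S9, the former H2 sits on O4, and N2 bears no hydrogen.

The forecaster reasoned that H2 would leave N2 for O4 while O4 would hand H4 to S9. It pictured the two transfers as concerted, with no ion pair as an intermediate. The forecaster expected the step to be uphill. It reasoned that the nitrogens on C6 would donate into the carbon-sulfur double bond and favour the thione form. It also thought the aryl amino group would stabilise the form protonated on nitrogen. The forecaster inferred a late, product-like transition state.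

The forecaster argued that the long bond from sulfur to C6 would make the relay cheaper than an analogous oxygen amide case. It judged the sulfur a reasonable proton acceptor, given donation from two nitrogens. The forecaster assumed that lost zero-point energy in the two stretching bonds would lower the electronic barrier. It expected entropy to add back a smaller amount. The forecaster concluded with a free barrier of its own.

For the saddle point, the forecaster expected both protons in flight. It reasoned that product-like character would favour the sulfur-hydrogen bond, so H4 should have moved well toward S9. H2 should sit between N2 and O4 with a lean to O4.

The coordinates and energies come from OrbMol v2, a neural network potential. The potential was built to copy ωB97M-V with def2-TZVPD. Electronic energies were corrected by a small network taught on similar steps at the potential's target DFT level. Barriers count from the partners' complex, as gas-phase free energy (298 K and 1 atm, low modes after Grimme). The calculation assigns this step a 13.4 kcal/mol barrier. The blind forecast of 16.0 kcal/mol for the barrier was 2.6 kcal/mol too high. Across the whole step there is an energy change of 7.1 kcal/mol between the two end minima, the products staying together as one complex. The start is one located arrangement of the partners, in one conformer, which need not be the lowest.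

Now the geometry. The reactants have an N2-H2 length of 1.03 Å in the path's first minimum and H4-O4 measuring 0.98 Å in the path's first minimum. The products have S9-H4 of length 1.35 Å at the product end of the path and H2-O4 measuring 0.98 Å in the path's last minimum. The bond orders are Wiberg's, computed with GFN2-xTB. The transition state shows S9-H4 with a bond order of 0.39 in the transition structure, N2-H2 with a bond order of 0.27 and C6-S9 with a bond order of 1.22. The same structure has H2-O4 with a bond order of 0.59 and H4-O4 with a bond order of 0.49. Its distances include S9-H4 measuring 1.66 Å in the transition state and N2-H2 measuring 1.42 Å at the transition state. At O4, the computed structure shows H4-O4 measuring 1.19 Å in the transition structure. The forecast of 1.35 Å for H4-O4 lay 0.16 Å too long. The other proton at O4 gives an H2-O4 distance of 1.10 Å at the transition state. The guess of 1.28 Å for H2-O4 ended up 0.18 Å too long. The thermal terms were taken from the potential without the correction.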